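`N#CC[C:1]#[N+:6][S-:9].FC(F)(F)Oc1cccc([CH:3]=[O:7])c1`

Before quoting any barrier, I look at what sits on the reacting atoms. In the smaller reactant, C1 carries a cyanomethyl group and is triply bonded to N6, and N6 bears S9. N6 has the formal positive charge and S9 the formal negative one. In the other reactant, C3 is an aldehyde carbon: it holds one hydrogen and a benzene ring, and O7 is doubly bonded to it. That ring has a trifluoromethoxy group meta to C3. The reaction as drawn is `N#CC[C:1]#[N+:6][S-:9].FC(F)(F)Oc1cccc([CH:3]=[O:7])c1>>N#CC[C:1]1=[N:6][S:9][C@@H:3](c2cccc(OC(F)(F)F)c2)[O:7]1`.

The step drawn here, read from left to right, is a 1,3-dipolar cycloaddition of a nitrile sulfide to a carbonyl group.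

C1-O7 and S9-C3 are the two new bonds, C1-N6 drops from a triple to a double bond, and O7-C3 drops to a single bond. The product has a five-membered ring holding one sulfur, one nitrogen, one oxygen and two carbons. How high is the saddle point on the way to that ring? And when someone quotes "the barrier", which number do they mean, given that one saddle point can carry several?

Start with the bare number. Unless something else is named, an energy here is an electronic energy at ωB97M-V/def2-TZVP on geometries from B3LYP-D3(BJ)/def2-SVP in the gas phase, and a barrier is counted from the complex of the two partners. For this step the calculation finds a barrier of 11.9 kcal/mol in electronic energy above the complex of the two partners at ωB97M-V/def2-TZVP//B3LYP-D3(BJ)/def2-SVP in the gas phase.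

Zero-point energy is the first thing to bring in, and with it the step shows a barrier of 12.2 kcal/mol in electronic energy with zero-point energy above the complex of the two partners at ωB97M-V/def2-TZVP//B3LYP-D3(BJ)/def2-SVP in the gas phase. Going from electronic energy to electronic energy with zero-point energy at B3LYP-D3(BJ)/def2-SVP in the gas phase moves the barrier, counted from the complex of the two partners, by 0.3 kcal/mol, which counts as about the same.

Enthalpy comes next, with a barrier of 11.2 kcal/mol in enthalpy above the complex of the two partners at ωB97M-V/def2-TZVP//B3LYP-D3(BJ)/def2-SVP in the gas phase. Going from electronic energy to enthalpy at B3LYP-D3(BJ)/def2-SVP in the gas phase moves the barrier, counted from the complex of the two partners, by 0.7 kcal/mol, which counts as about the same.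

Then comes free energy, where the step has a barrier of 14.0 kcal/mol in free energy (harmonic, 1 atm) above the complex of the two partners at ωB97M-V/def2-TZVP//B3LYP-D3(BJ)/def2-SVP in the gas phase. Going from electronic energy to free energy (harmonic, 1 atm) at B3LYP-D3(BJ)/def2-SVP in the gas phase raises the barrier, counted from the complex of the two partners, by 2.1 kcal/mol.

The treatment of low modes after Grimme gives each vibration an entropy between that of a harmonic oscillator and that of a free rotor, and the softer the vibration, the closer to the rotor, while zero-point energy and enthalpy stay harmonic. With that treatment the step has a barrier of 13.4 kcal/mol in free energy (low modes after Grimme, 1 atm) above the complex of the two partners at ωB97M-V/def2-TZVP//B3LYP-D3(BJ)/def2-SVP in the gas phase. Going from electronic energy to free energy (low modes after Grimme, 1 atm) at B3LYP-D3(BJ)/def2-SVP in the gas phase raises the barrier, counted from the complex of the two partners, by 1.5 kcal/mol.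

The standard state is the last switch of this kind. The harmonic treatment there gives a barrier of 14.0 kcal/mol in free energy (harmonic, 1 M) above the complex of the two partners at ωB97M-V/def2-TZVP//B3LYP-D3(BJ)/def2-SVP in the gas phase. Going from electronic energy to free energy (harmonic, 1 M) at B3LYP-D3(BJ)/def2-SVP in the gas phase raises the barrier, counted from the complex of the two partners, by 2.1 kcal/mol. The Grimme treatment there gives a barrier of 13.4 kcal/mol in free energy (low modes after Grimme, 1 M) above the complex of the two partners at ωB97M-V/def2-TZVP//B3LYP-D3(BJ)/def2-SVP in the gas phase. Going from electronic energy to free energy (low modes after Grimme, 1 M) at B3LYP-D3(BJ)/def2-SVP in the gas phase raises the barrier, counted from the complex of the two partners, by 1.5 kcal/mol.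

Now hold the structures still and change the method. Keeping the structures of the saddle point and of the minima on both sides as B3LYP-D3(BJ)/def2-SVP gave them, the barrier in electronic energy above the complex of the two partners in the gas phase is 11.1 kcal/mol at B3LYP-D3(BJ)/def2-SVP, 14.0 kcal/mol at M06-2X/6-31G(d), 14.0 kcal/mol at ωB97X-D/6-311+G(d,p), 13.8 kcal/mol at ωB97X-D/def2-TZVP and 11.9 kcal/mol at ωB97M-V/def2-TZVP. Three of these can be set directly against the method behind the geometries. Taking them in turn, going from B3LYP-D3(BJ)/def2-SVP to M06-2X/6-31G(d)//B3LYP-D3(BJ)/def2-SVP, in electronic energy in the gas phase, raises the barrier, counted from the complex of the two partners, by 2.9 kcal/mol. Next, going from B3LYP-D3(BJ)/def2-SVP to ωB97X-D/6-311+G(d,p)//B3LYP-D3(BJ)/def2-SVP, in electronic energy in the gas phase, raises the barrier, counted from the complex of the two partners, by 2.9 kcal/mol. Then, going from B3LYP-D3(BJ)/def2-SVP to ωB97X-D/def2-TZVP//B3LYP-D3(BJ)/def2-SVP, in electronic energy in the gas phase, raises the barrier, counted from the complex of the two partners, by 2.7 kcal/mol.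

Where does the step lead? The ring closure has a reaction energy of -21.1 kcal/mol in electronic energy between the minima at the two ends of the path at B3LYP-D3(BJ)/def2-SVP in the gas phase. The path shows a reaction energy of -32.3 kcal/mol in electronic energy between the minima at the two ends of the path at ωB97M-V/def2-TZVP//B3LYP-D3(BJ)/def2-SVP in the gas phase.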